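Student: What happens, bond by bond, when `CC(=O)C(=O)CCN` closes to `CC1(O)C(=O)CC1N`, and how high is the climb?

Tutor: Start with what the drawing shows. With labels the step is `C[C:6](C(=O)C[CH2:4]N)=[O:3]>>C[C:6]1([OH:3])C(=O)C[CH:4]1N`. C6 is a ketone carbon: it carries a methyl group, the oxygen O3, and a second carbonyl carbon as its neighbour. That second carbonyl carbon is joined to a methylene group, and the methylene group is joined to C4. C4 carries the amino group and the hydrogen H4. In the product C4 is bonded to C6, so a carbocycle of four carbons has closed, and O3 carries the former H4 as a hydroxyl group. Reading the changes off: C4-C6 forms, O3-H4 forms, C4-H4 breaks, and C6-O3 drops to a single bond. At the transition state the reacting atoms C4, C6, O3 and H4 make up a ring of four atoms.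

Before any number, here is how a forecaster who saw only the structures went about it. The forecaster reasoned that the small carbocycle would have to be squeezed together already at the transition state. It reasoned that moving H4 across a four-centre arrangement should be electronically unfavourable. The forecaster thought that the amino group on C4 might help somewhat, and that the neighbouring carbonyl group should make C6 more open to attack. From these points a high barrier was expected. For the sequence, the forecaster pictured H4 bridging C4 and O3, with the new bond to oxygen expected to be made while C4-C6 would close only afterwards. The forecaster reasoned that a costly product and a tardy ring closure should place the transition state late. It assumed a single saddle without an intermediate, so that the path would run in one stage.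

Now two conventions. For the energies, what follows is electronic energy at B3LYP-D3(BJ)/def2-SVP in the gas phase wherever nothing else is named, with each barrier counted from the minimum at the reactant end of the path. For the bonds, by bond order is meant the Wiberg bond order in the IAO basis, by charge the IAO charge.

Walk along the path from the reactant end and look at where H4 stands between C4 and O3, and at the gap between C4 and C6. 48% into the stretch of the path in which the bonds change, the electronic energy at B3LYP-D3(BJ)/def2-SVP in the gas phase stands at 78.0 kcal/mol above the minimum at the reactant end of the path; C4-C6 is 2.08 Å long (bond order 0.19), O3-H4 is 1.56 Å long (0.04), C4-H4 is 1.33 Å long (0.42).

The next thing to find is the top of the path. In the calculation, the transition state lies at 61% of the stretch of the path in which the bonds change. The climb to it comes out as a barrier of 89.7 kcal/mol in electronic energy above the minimum at the reactant end of the path at B3LYP-D3(BJ)/def2-SVP in the gas phase. On the same geometries a second functional yields a barrier of 90.7 kcal/mol in electronic energy above the minimum at the reactant end of the path at ωB97M-V/def2-TZVP//B3LYP-D3(BJ)/def2-SVP in the gas phase. On the height, the blind forecast of 58.0 kcal/mol for the barrier in electronic energy above the minimum at the reactant end of the path at B3LYP-D3(BJ)/def2-SVP in the gas phase lies 31.7 kcal/mol under the calculated value.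

What about the place of that saddle point among the bond changes? The blind forecast that the transition state would be late does not hold: judged by how far the bond changes have come, the transition state is central.

Beyond the top, look at the same three distances again near the product end, where H4 belongs to the hydroxyl group. 96% into the stretch of the path in which the bonds change, the electronic energy at B3LYP-D3(BJ)/def2-SVP in the gas phase stands at 43.8 kcal/mol above the minimum at the reactant end of the path; C4-C6 is 1.97 Å long (bond order 0.76), O3-H4 is 0.97 Å long (0.84), C4-H4 is 2.29 Å long (0.00).

You also asked for the sequence of the bonds. Each has its own midpoint: C4-H4 is half changed at 45% of the stretch of the path in which the bonds change, C4-C6 is half changed at 65% of that stretch, and O3-H4 is half changed at 67% of that stretch. As to the two forming bonds, the blind forecast that O3-H4 would change before C4-C6 along the path stays open: the calculation does not settle it.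

That leaves the overall form of the path: the forecast that the path would run in one stage holds: along the path the bonds change in one stage.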